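Let us put the step on the board: `CC(C)/[CH:1]=[CH:7]/[CH2:9][O:3][C:4](N(C)C)=[S:5]>>CC(C)[C@@H:1]([CH:7]=[CH2:9])[S:5][C:4](N(C)C)=[O:3]`. On the left, C1 bears an isopropyl group and is double-bonded to C7. C7 connects to C9, a methylene carbon bonded to O3. O3 is bonded to C4, which also holds the dimethylamino group and the double bond to S5. On the right, S5 is bonded to C1, C4 holds a double bond to O3, and C9 is now a methylene end of a vinyl group on C1. So we read a chain of six atoms, C1, C7, C9, O3, C4 and S5, and its two ends meet. S5-C1 forms and O3-C9 breaks. C4-O3 rises to a double bond and S5-C4 drops to a single bond. C9-C7 rises to a double bond and C7-C1 drops to a single bond.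

The step drawn here, read from left to right, is a [3,3] rearrangement of an O-allylic thiono compound to the S-allylic thiolo compound, drawn as one step.

How high is the saddle point on this path? What becomes of that number as we go from one kind of energy to the next? And where does the step lead?

We begin by fixing our terms: what follows is electronic energy at ωB97M-V/def2-TZVP on geometries from B3LYP-D3(BJ)/def2-SVP in the gas phase, with each barrier counted from the reactant at its lowest located minimum, wherever nothing else is named. For the bare electronic energy, the calculation gives a barrier of 30.7 kcal/mol at ωB97M-V/def2-TZVP//B3LYP-D3(BJ)/def2-SVP in the gas phase, in electronic energy, above the reactant at its lowest located minimum.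

Now we bring in the zero-point energy, and the board carries a barrier of 29.1 kcal/mol at ωB97M-V/def2-TZVP//B3LYP-D3(BJ)/def2-SVP in the gas phase, in electronic energy with zero-point energy, above the reactant at its lowest located minimum. On the geometry level, the computed shift runs like this: at B3LYP-D3(BJ)/def2-SVP in the gas phase, electronic energy with zero-point energy in place of electronic energy lowers the barrier, counted from the reactant at its lowest located minimum, by 1.6 kcal/mol.

The enthalpy of activation is the difference in enthalpy between the saddle point and the reactant, the heat taken up in reaching the saddle point at constant pressure. We write down a barrier of 28.8 kcal/mol at ωB97M-V/def2-TZVP//B3LYP-D3(BJ)/def2-SVP in the gas phase, in enthalpy, above the reactant at its lowest located minimum.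

Free energy follows, first in the plain harmonic treatment, with a barrier of 30.4 kcal/mol at ωB97M-V/def2-TZVP//B3LYP-D3(BJ)/def2-SVP in the gas phase, in free energy (harmonic, 1 atm), above the reactant at its lowest located minimum. Treating the low modes after Grimme, we arrive at a barrier of 29.8 kcal/mol at ωB97M-V/def2-TZVP//B3LYP-D3(BJ)/def2-SVP in the gas phase, in free energy (low modes after Grimme, 1 atm), above the reactant at its lowest located minimum.

That leaves the standard state. Moving to the molar state in the harmonic treatment, we have a barrier of 30.4 kcal/mol at ωB97M-V/def2-TZVP//B3LYP-D3(BJ)/def2-SVP in the gas phase, in free energy (harmonic, 1 M), above the reactant at its lowest located minimum. With the low modes after Grimme in that molar state, the entry on the board is a barrier of 29.8 kcal/mol at ωB97M-V/def2-TZVP//B3LYP-D3(BJ)/def2-SVP in the gas phase, in free energy (low modes after Grimme, 1 M), above the reactant at its lowest located minimum.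

Now the far side of the saddle point. The geometry level gives a reaction energy of -9.6 kcal/mol at B3LYP-D3(BJ)/def2-SVP in the gas phase, in electronic energy, between the minima at the two ends of the path. The step comes to a reaction energy of -11.2 kcal/mol at ωB97M-V/def2-TZVP//B3LYP-D3(BJ)/def2-SVP in the gas phase, in electronic energy, between the minima at the two ends of the path.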